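`C[C@H:7]1[CH:8]=[C:1](c2cc(F)cc(F)c2)[CH2:5][N:4]=[N:6]1`

A methyl group sits on C7 and a difluorophenyl group sits on C1 in `C[C@H:7]1[CH:8]=[C:1](c2cc(F)cc(F)c2)[CH2:5][N:4]=[N:6]1`. C7 is bonded to N6, to C8 and to that methyl group. C5 is an unsubstituted methylene carbon between C1 and N4. C8 carries one hydrogen and is joined to C1 by a double bond, so the aryl-bearing carbon C1 is a neighbour of both C8 and C5. C7 and C5 are the two saturated ring carbons, and each is bonded to one nitrogen. N4 and N6 are joined to each other by a double bond. The heterocycle of the drawn molecule is six-membered.

Read from left to right, the reaction is `C[C@H:7]1[CH:8]=[C:1](c2cc(F)cc(F)c2)[CH2:5][N:4]=[N:6]1>>C/[CH:7]=[CH:8]\[C:1](c1cc(F)cc(F)c1)=[CH2:5].[N:4]#[N:6]`. As drawn, from left to right, this step is a retro-Diels-Alder loss of dinitrogen from a 3,6-dihydropyridazine to a diene. Both ring bonds from carbon to nitrogen break, C7-N6 and C5-N4. C7-C8 and C1-C5 each rise to a double bond. C8-C1 drops to a single bond. N4-N6 rises to a triple bond, and the two nitrogens leave as one molecule. The four carbons C7, C8, C1 and C5 stay linked as a chain, with the methyl group on C7 and the aryl group on C1.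

From these structures one would expect a strongly downhill step, with dinitrogen released and the new diene conjugated to the difluorophenyl ring. The forecaster reasoned that a step so strongly downhill should have a transition state resembling the reactant. It concluded that the transition state would be early. The forecaster argued that partial radical or cationic character should develop more easily on the methyl-bearing C7 than on the unsubstituted C5. The forecaster thought that the aryl group on C1 should mainly stabilize the final diene and should do little for the motion at C5. It expected C7-N6 to change before C5-N4. The forecaster pictured both bonds breaking through one transition state with no intermediate, and it concluded that the path would run in a single stage. The forecaster reasoned that the pull toward dinitrogen should lower the barrier relative to an all-carbon ring of this kind.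

Now the path itself. The things to follow along it are the energy and the state of the two breaking bonds. Unless something else is named, an energy here is an electronic energy at B3LYP-D3(BJ)/def2-SVP in the gas phase, and a barrier is counted from the minimum at the reactant end of the path. By bond order is meant the Wiberg bond order in the IAO basis, by charge the IAO charge.

Where does the top of the climb lie? The transition state lies at 32% of the stretch of the path in which the bonds change. The molecule at that point is read through its two carbon-nitrogen bonds. 32% into the stretch of the path in which the bonds change, the electronic energy at B3LYP-D3(BJ)/def2-SVP in the gas phase stands at 12.6 kcal/mol above the minimum at the reactant end of the path; C7-N6 is 1.90 Å long (bond order 0.53), C5-N4 is 1.82 Å long (0.59).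

How high is that saddle point? The calculation gives a barrier of 12.6 kcal/mol in electronic energy above the minimum at the reactant end of the path at B3LYP-D3(BJ)/def2-SVP in the gas phase. Right beside it stands a barrier of 15.9 kcal/mol in electronic energy above the minimum at the reactant end of the path at ωB97M-V/def2-TZVP//B3LYP-D3(BJ)/def2-SVP in the gas phase. For the height of the climb, the blind forecast of 24.0 kcal/mol for the barrier in electronic energy above the minimum at the reactant end of the path at B3LYP-D3(BJ)/def2-SVP in the gas phase lies 11.4 kcal/mol over the calculated value. Regarding the position of the saddle point, the blind forecast that the transition state would be early does not hold: judged by how far the bond changes have come, the transition state is central.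

Do the two carbon-nitrogen bonds change together or one after the other? Each bond can be placed on the path by its own progress. C7-N6 reaches half of its change at 36% of the stretch of the path in which the bonds change. C5-N4 reaches half of its change at 40% of that stretch. As to the sequence, the blind forecast that C7-N6 would change before C5-N4 along the path stays open: the calculation does not settle it.

The next place to look is close to the end of the stretch, where the energy and the same two bonds can be read again. 96% into the stretch of the path in which the bonds change, the electronic energy at B3LYP-D3(BJ)/def2-SVP in the gas phase stands at 16.8 kcal/mol below the minimum at the reactant end of the path; C7-N6 is 2.48 Å long (bond order 0.05), C5-N4 is 2.45 Å long (0.06). At 96% of that stretch the path is not yet at its end: the energy there lies 14.7 kcal/mol above the minimum at the product end of the path. Across the whole path the calculation arrives at a -31.5 kcal/mol reaction energy in electronic energy between the minima at the two ends of the path at B3LYP-D3(BJ)/def2-SVP in the gas phase. The blind forecast that the path would run in one stage holds: the path has a single stage.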